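The reaction `COC(=O)[c:6]1c(=O)o[cH:4][cH:7][cH:9]1.C/[CH:2]=[CH:5]/C(F)(F)F>>COC(=O)[C@:6]12C(=O)O[C@H:4]([CH:7]=[CH:9]1)[C@@H:2](C)[C@@H:5]2C(F)(F)F` needs two new bonds: C6-C5 forms and C4-C2 forms. No bond is drawn as breaking outright. The other changes lie in the drawn double bonds: C5-C2 drops to a single bond, C6-C9 drops to a single bond and C7-C4 drops to a single bond, while C9-C7 rises to a double bond.

As drawn, from left to right, this step is a Diels-Alder reaction of a 2-pyrone with an alkene.

Take each atom on its own account, and trust no shorthand. The pyrone is a six-membered ring with one ring oxygen and a lactone carbonyl. C6 carries the ester group and stands between that carbonyl carbon and C9. C4 carries hydrogen and is bonded to the ring oxygen, and C7 links C4 to C9. In the alkene, C2 carries the methyl group and C5 the trifluoromethyl group. The new bonds join the ester-bearing C6 to the trifluoromethyl-bearing C5, and C4, beside the ring oxygen, to the methyl-bearing C2. In the drawn product C6 and C4 are linked in three ways: through C9 and C7, through C5 and C2, and through the carbonyl carbon and the ring oxygen.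

That much the drawing gives; distances and energies it leaves open. The terms of the account: what follows is electronic energy at B3LYP-D3(BJ)/def2-SVP in the gas phase wherever nothing else is named, with each barrier counted from the complex of the two partners. Likewise, by bond order is meant the Wiberg bond order in the IAO basis, by charge the IAO charge.

What separates C6 from C5, and C4 from C2, at the start of the stretch in which the bonds change? 1% into the stretch of the path in which the bonds change, the electronic energy at B3LYP-D3(BJ)/def2-SVP in the gas phase stands at 12.4 kcal/mol above the complex of the two partners; C6-C5 is 2.70 Å long (bond order 0.05), C4-C2 is 2.65 Å long (0.05).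

Where, then, does the saddle point stand? The transition state lies at 48% of the stretch of the path in which the bonds change.

Is that position early or late, once C6-C5 and C4-C2 are weighed? Judged by how far the bond changes have come, the transition state is early.

How high does that saddle point stand? Computed, the climb comes out as a barrier in electronic energy above the complex of the two partners at B3LYP-D3(BJ)/def2-SVP in the gas phase that comes to 25.7 kcal/mol. Beside it stands a barrier in electronic energy above the complex of the two partners at ωB97M-V/def2-TZVP//B3LYP-D3(BJ)/def2-SVP in the gas phase that comes to 28.7 kcal/mol.

The path runs in one stage.

And toward the far end of that stretch, how long are C6-C5 and C4-C2, and what bond order has each reached? 99% into the stretch of the path in which the bonds change, the electronic energy at B3LYP-D3(BJ)/def2-SVP in the gas phase stands at 5.3 kcal/mol below the complex of the two partners; C6-C5 is 1.77 Å long (bond order 0.86), C4-C2 is 1.58 Å long (0.94).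

At 99% of that stretch the path is not yet at its end: the energy there lies 11.5 kcal/mol above the minimum at the product end of the path. The step carries a reaction energy of -16.8 kcal/mol in electronic energy between the minima at the two ends of the path at B3LYP-D3(BJ)/def2-SVP in the gas phase.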